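Two reactions are drawn side by side: `N#C[C:4]1=[CH:7][CH:8]=[CH:2]C1.CC[CH:3]=[S:6]>>CC[C@@H:3]1[C@H:2]2C[C@:4](C#N)([CH:7]=[CH:8]2)[S:6]1` for the ethyl member and `N#C[C:4]1=[CH:7][CH:8]=[CH:2]C1.c1coc([CH:3]=[S:6])n1>>N#C[C@@:4]12C[C@@H:2]([CH:8]=[CH:7]1)[C@@H:3](c1ncco1)[S:6]2` for the oxazol-2-yl member. Both start from the same ring, `N#C[C:4]1=[CH:7][CH:8]=[CH:2]C1`, with the cyano group on C4 and a hydrogen on C2, the other end of the diene. The partners are `CC[CH:3]=[S:6]` and `[S:6]=[CH:3]c1ncco1`. Each brings a carbon-sulfur double bond, C3-S6, and the one group that varies stands on C3.

Two bonds form, C2-C3 and C4-S6. The varied group therefore sits on an atom that takes on a new bond, and directly next to S6, the atom that forms the other one. C3-S6 drops to a single bond. C7-C4 drops to a single bond, C2-C8 drops to a single bond, and C8-C7 rises to a double bond. What does replacing ethyl with oxazol-2-yl do to the barrier? And which new bond responds to the change, the one at C3 or the one at S6?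

The barrier comes first. For the energies, the level is ωB97M-V/def2-TZVP//B3LYP-D3(BJ)/def2-SVP in the gas phase, the energies are given in electronic energy and a barrier is counted from the separated molecules, unless something else is named. In the calculation, from the ethyl member to the oxazol-2-yl member the barrier in electronic energy above the separated molecules at ωB97M-V/def2-TZVP//B3LYP-D3(BJ)/def2-SVP in the gas phase goes down by 2.7 kcal/mol, from 8.7 kcal/mol to 6.0 kcal/mol. A second pair of barriers comes from the geometry optimisation itself: the barrier in electronic energy above the separated molecules at B3LYP-D3(BJ)/def2-SVP in the gas phase for the ethyl member, 3.2 kcal/mol, and that for the oxazol-2-yl member, 2.8 kcal/mol, are about the same.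

Now the two transition states. In each member the reacting atoms form a ring of six atoms, and the calculation has both as endo. The bond at the carbon bearing the varied group is the natural place to begin. What is the distance across C2-C3? Here C2-C3 at the transition state of the ethyl member, 2.17 Å, and that bond at the transition state of the oxazol-2-yl member, 2.18 Å, are about the same.

Then the bond at the sulfur, on the other side of the ring. What is the distance across C4-S6? The optimised structures answer that C4-S6 at the transition state of the ethyl member, 2.59 Å, is longer than that bond at the transition state of the oxazol-2-yl member, 2.44 Å.

Distances are one measure of progress, and bond orders are another: the bond orders are of Wiberg's kind, in the IAO basis, at B3LYP-D3(BJ)/def2-SVP. How far have the two forming bonds come? On average the two forming bonds stand at 35% of their change in bond order at the transition state of the ethyl member, and on average the two forming bonds stand at 40% of their change in bond order at the transition state of the oxazol-2-yl member. Where does each transition state stand on its path? Here the transition state of the ethyl member is early, and the transition state of the oxazol-2-yl member is central.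

How do the two new bonds stand relative to each other in the oxazol-2-yl member? In the computed structure, at the transition state of the oxazol-2-yl member, C2-C3 and C4-S6 are about equally far along. How evenly do the bonds change across the pair? On this count, the synchronicity at the transition state of the ethyl member, 0.86, is smaller than that at the transition state of the oxazol-2-yl member, 1.00.

The step ends in the products `CC[C@H]1S[C@@]2(C#N)C=C[C@@H]1C2` and `N#C[C@]12C=C[C@H](C1)[C@@H](c1ncco1)S2`. What energy does each member reach there? For the two ends of the path, the reaction energy in electronic energy between the separate, relaxed molecules of the two sides at ωB97M-V/def2-TZVP//B3LYP-D3(BJ)/def2-SVP in the gas phase for the ethyl member, -28.0 kcal/mol, and that for the oxazol-2-yl member, -27.1 kcal/mol, are about the same.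

Does the barrier go along with the C4-S6 distance at the transition state?

In this pair the lower barrier in electronic energy above the separated molecules at ωB97M-V/def2-TZVP//B3LYP-D3(BJ)/def2-SVP in the gas phase goes with the shorter C4-S6 distance at the transition state.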